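`Fc1c(F)c(F)c(-c2ccc[n:2]c2)c(F)c1F.C[C:1](=[O:3])[O:9][OH:7]`

Which bonds have to be made and broken when this pyridine meets the peracid, and between which atoms?

The bonds to look at are N2-O7, H7-O3, O7-H7 and O7-O9, and you can read each of them off the reaction as drawn: `Fc1c(F)c(F)c(-c2ccc[n:2]c2)c(F)c1F.C[C:1](=[O:3])[O:9][OH:7]>>Fc1c(F)c(F)c(-c2ccc[n+:2]([O-:7])c2)c(F)c1F.C[C:1]([OH:3])=[O:9]`. As drawn, from left to right, this step is an oxidation of a pyridine at nitrogen to its N-oxide by a peracid.

Take the left side, where neither molecule has a formal charge. The first molecule is a pyridine, a six-membered ring of five carbons and one nitrogen. That nitrogen is N2, and it has two ring carbons as its neighbours. Each of those two carbons carries a hydrogen. One of them is bonded in turn to the ring carbon that bears a pentafluorophenyl group, a benzene ring whose other five carbons each carry a fluorine. The second molecule is peracetic acid. Its C1 bears a methyl group, a double bond to O3 and a single bond to O9. O9 is joined to O7, and O7 carries H7.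

Now the right side. The first product is the N-oxide, with N2-O7 as a new bond. N2 has a formal plus charge there, O7 has a formal minus charge, and N2 is O7's one neighbour. The second product is acetic acid, with H7-O3 as a new bond. O7-H7 is lost, and O7-O9 is lost as well. C1-O3 drops to a single bond, and O9-C1 rises to a double bond. O3 is now the hydroxyl oxygen of the acid, and O9 is its carbonyl oxygen.

The energies are electronic, in the gas phase; reaction energies are differences between the separate, relaxed molecules of the two sides; both levels are run on one set of geometries, from B3LYP-D3(BJ)/def2-SVP. This step's reaction energy reads -24.6 kcal/mol at B3LYP-D3(BJ)/def2-SVP and -23.7 kcal/mol at B3LYP-D3(BJ)/def2-TZVP; that is a shift of +0.9 kcal/mol. Among the 58 steps counted for this class, the same change of level shifts the reaction energy by +0.9 kcal/mol in the median, by +0.8 kcal/mol to +1.5 kcal/mol in eight of ten; this step, one of those counted, lies inside that span. Given a further step of the class, the class's rule gives that step's reaction energy at B3LYP-D3(BJ)/def2-TZVP as the one at B3LYP-D3(BJ)/def2-SVP plus 0.9 kcal/mol, with a margin of 0.6 kcal/mol (how far that span reaches from its median); it is the shift's spread that the margin measures: how near either level comes to the true value is another matter. Worked on this step, -24.6 kcal/mol plus 0.9 kcal/mol makes -23.7 kcal/mol: the value at B3LYP-D3(BJ)/def2-TZVP, to the tenth.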